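The groups beside the bond come first, before any turning: on the pyridine side an azetidine ring, on the phenyl side a fluorine. You asked what it takes for the fluorophenyl ring to swing past the pyridine ring, and those neighbours are where the answer begins. Here is the molecule: `c1cc[c:10]([F:4])[c:3]([cH:7]1)-[c:5]1[c:8]([N:2]2CC(C2)CN)c(-c2[nH]c3c(n2)c(F)cc(F)c3)cn[cH:6]1`. C5-C3 is the single bond between the rings, with C5 on the pyridine and C3 on the phenyl. Around C5-C3, C8 bears a nitrogen substituent, C6 bears a hydrogen, C10 bears a fluorine and C7 bears a hydrogen. The nitrogen on C8 is N2, the azetidine's own ring nitrogen, and the carbon across that ring carries an aminomethyl arm. The pyridine carbon beside C8 holds a difluorobenzimidazole, which rides along with the pyridine ring. The pyridine nitrogen sits between C6 and an unlabelled carbon bearing hydrogen. The labels to follow are H6 on C6, H7 on C7 and F4 on C10. The step is a rotation about the bond that joins two aromatic rings, through the plane. Every bond stays in place, and start and end share one drawing, which leaves the shape of the passage open. Structures and energies come from a neural network potential named OrbMol v2.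

Which atoms face each other when the rings share a plane? How far does the twist about C5-C3 travel between the minima? Which contacts tighten, and how tight do they get? Do the bond and the angles at C3 give way? How large is the barrier, and do the ends lie level?

Take the shape first. At the transition state C8 faces C7 and C6 faces C10. The twist about C5-C3 reads 4° at the transition state, against about 65° in the first minimum and about 75° in the second minimum. The dihedral angle C8-C5-C3-C10 is 175° at the saddle. Where C8 passes C7, N2···H7 closes to 2.04 Å at the saddle. Where C6 passes C10, the nearest approach is H6···F4 at 1.94 Å. In the first minimum C5-C3 is 1.49 Å, at the saddle point 1.51 Å, in the second minimum 1.49 Å. In the first minimum the angle C5-C3-C7 is 122°, at the transition state 123°, in the second minimum 121°.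

Now the energy. The measure is gas-phase electronic energy, from the starting minimum, unless said otherwise. The path from the first minimum crosses a saddle point 13.9 kcal/mol above the start in electronic energy, and the crossing carries a free energy barrier of 15.1 kcal/mol at 298 K (low modes after Grimme). A single starting conformer lies behind the barrier. The end lies at 0.7 kcal/mol in electronic energy against the start, which counts as level. The potential was fitted to ωB97M-V in def2-TZVPD. The free energy of the step at 298 K comes to 0.6 kcal/mol. Only this passage was computed, not the one that brings C8 past C10.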